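`COC(=O)[C:9]1=[C:7](C2CC2)[N:1](C)[C:6](=[O:5])[C:2]1=[O:10]`

Start with the ring as drawn. It has five atoms: N1, C6, C2, C9 and C7. N1 carries a methyl group, C7 next to it carries a cyclopropyl group, and C9 carries the ester group. C6 and C2 sit side by side and each carries a carbonyl oxygen, O5 on C6 and O10 on C2. C9 and C7 share the ring double bond.

The step as drawn is `COC(=O)[C:9]1=[C:7](C2CC2)[N:1](C)[C:6](=[O:5])[C:2]1=[O:10]>>COC(=O)[C:9](/[C:7](C1CC1)=[N:1]/C)=[C:2]=[O:10].[C-:6]#[O+:5]`. As drawn, from left to right, this step is a loss of carbon monoxide from a pyrrole-2,3-dione to an imidoylketene. N1-C6 and C6-C2 break, so C6 leaves the ring with O5 as carbon monoxide. N1-C7 rises to a double bond, C2-C9 rises to a double bond, C6-O5 rises to a triple bond, and C9-C7 drops to a single bond.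

From the structures one would expect both ring bonds of C6 to break in one concerted move. The forecaster pictured the lone pair on N1 pushing into C7 while the C2 carbonyl slid into a ketene. It expected the cyclopropyl group on C7 and the ester on C9 to ease the late part of the path. The forecaster judged that two bonds breaking at once and the loss of the amide would still have to be paid for in the barrier. The forecaster reasoned that the strong bond in carbon monoxide would only partly pay for the two lost ring bonds. It reasoned that the ketene and the imine would hold electrons less well than the conjugated dione ring, and that the step should therefore end uphill.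

For the figures that follow, the level is ωB97M-V/def2-TZVP//B3LYP-D3(BJ)/def2-SVP in the gas phase and the energies are given in electronic energy, unless something else is named; a barrier is counted from the reactant at its lowest located minimum. The saddle point on this path stands at a barrier of 43.9 kcal/mol in electronic energy above the reactant at its lowest located minimum at ωB97M-V/def2-TZVP//B3LYP-D3(BJ)/def2-SVP in the gas phase. The blind forecast of 33.0 kcal/mol for the barrier in electronic energy above the reactant at its lowest located minimum at ωB97M-V/def2-TZVP//B3LYP-D3(BJ)/def2-SVP in the gas phase lies 10.9 kcal/mol under the calculated value.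

Zero-point energy is the vibrational energy that a molecule keeps even at absolute zero. With that term in place, the climb comes out as a barrier of 40.6 kcal/mol in electronic energy with zero-point energy above the reactant at its lowest located minimum at ωB97M-V/def2-TZVP//B3LYP-D3(BJ)/def2-SVP in the gas phase. Next comes a barrier of 41.3 kcal/mol in enthalpy above the reactant at its lowest located minimum at ωB97M-V/def2-TZVP//B3LYP-D3(BJ)/def2-SVP in the gas phase. The free-energy treatment then brings a barrier of 39.5 kcal/mol in free energy (harmonic, 1 atm) above the reactant at its lowest located minimum at ωB97M-V/def2-TZVP//B3LYP-D3(BJ)/def2-SVP in the gas phase. Treating the low modes separately leaves a barrier of 39.8 kcal/mol in free energy (low modes after Grimme, 1 atm) above the reactant at its lowest located minimum at ωB97M-V/def2-TZVP//B3LYP-D3(BJ)/def2-SVP in the gas phase. A change of standard state gives a barrier of 39.5 kcal/mol in free energy (harmonic, 1 M) above the reactant at its lowest located minimum at ωB97M-V/def2-TZVP//B3LYP-D3(BJ)/def2-SVP in the gas phase and a barrier of 39.8 kcal/mol in free energy (low modes after Grimme, 1 M) above the reactant at its lowest located minimum at ωB97M-V/def2-TZVP//B3LYP-D3(BJ)/def2-SVP in the gas phase.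

The count can also begin where the path itself begins, and from there the calculation gives a barrier of 43.9 kcal/mol in electronic energy above the minimum at the reactant end of the path at ωB97M-V/def2-TZVP//B3LYP-D3(BJ)/def2-SVP in the gas phase.

Now for where the step leads. The step ends at a reaction energy of 30.1 kcal/mol in electronic energy between the separate, relaxed molecules of the two sides at ωB97M-V/def2-TZVP//B3LYP-D3(BJ)/def2-SVP in the gas phase. The blind forecast of 10.0 kcal/mol for the reaction energy in electronic energy between the separate, relaxed molecules of the two sides at ωB97M-V/def2-TZVP//B3LYP-D3(BJ)/def2-SVP in the gas phase lies 20.1 kcal/mol under the calculated value. The path itself has a reaction energy of 27.4 kcal/mol in electronic energy between the minima at the two ends of the path at ωB97M-V/def2-TZVP//B3LYP-D3(BJ)/def2-SVP in the gas phase. The same two minima show a reaction energy of 36.6 kcal/mol in electronic energy between the minima at the two ends of the path at B3LYP-D3(BJ)/def2-SVP in the gas phase.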